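Which groups sit on the reacting atoms of `CC(C)O[C@H:6]1[CH:2]=[CH:3][O:5]1>>CC(C)O/[CH:6]=[CH:2]/[CH:3]=[O:5]`? C6 carries the isopropoxy group, one hydrogen, the ring oxygen O5 and the ring carbon C2, so two oxygens stand on this one carbon. C2 and C3 each carry a single hydrogen and are joined by the double bond of the ring. C3 is also bonded to O5, and O5 has no substituent of its own. The isopropoxy group is the one substituent on the ring, and C6 is the one stereocentre as drawn.

What kind of ring is this? The reactant `CC(C)O[C@H:6]1[CH:2]=[CH:3][O:5]1` holds a four-membered ring of three carbons and one oxygen. The ring has one double bond, and O5-C6 is the ring bond opposite C3-C2.

Which bonds change on the way to the product `CC(C)O/[CH:6]=[CH:2]/[CH:3]=[O:5]`? That structure is an open chain: the isopropoxy group stands on C6, C6 is double-bonded to C2, C2 is singly bonded to C3, and C3 is double-bonded to O5 at the aldehyde end. One bond breaks, O5-C6, and the ring opens there. C2-C6 rises to a double bond and O5-C3 rises to a double bond, while C3-C2 drops to a single bond.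

Does any hydrogen change its place? None does: C6, C2 and C3 carry one hydrogen each on both sides of the arrow, so the step reorganises the ring bonds alone. The isopropoxy oxygen stays on C6, and the carbons of the isopropyl part keep their bonds as drawn.

What becomes of the stereocentre? C6 is a doubly bonded carbon in the product, so the stereocentre is gone. The double bond between C6 and C2 is drawn trans, with the isopropoxy group and the aldehyde carbon C3 on opposite sides.

How high is the barrier to this opening? Energies are electronic, at B3LYP-D3(BJ)/def2-SVP; the barrier is counted from the minimum at the reactant end of the path; each number in a solvent rests on single points at the gas-phase geometries and is set against the gas phase; 0.5 kcal/mol or less counts as about the same. The calculation gives the ring opening a barrier of 9.4 kcal/mol in the gas phase. In acetonitrile the conductor-like model lowers the barrier by 2.1 kcal/mol and SMD lowers it by 1.8 kcal/mol. In toluene the conductor-like model lowers the barrier by 1.1 kcal/mol and SMD lowers it by 0.9 kcal/mol. Acetonitrile leaves the barrier 1.0 kcal/mol below where toluene leaves it, both in the conductor-like model.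

Charges are IAO charges. The labelled atoms are C6, C2, C3 and O5, the ring atoms of the reactant as drawn, and at them O5-C6 breaks, O5-C3 and C2-C6 each rise to a double bond, and C3-C2 drops to a single bond. The labelled atoms bear 0.19 e more charge, whatever its sign, at the transition state than at the reactant end of the path. In every 100 steps computed alike whose labelled atoms bear over 0.10 e more charge, signs aside, at the transition state, acetonitrile in the conductor-like model lowers the barrier in 64, raises it in 15 and leaves it about the same in 21: this step belongs to the 64 with the lower barrier; in SMD acetonitrile lowers this step's barrier.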